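`[cH:7]1[cH:6][cH:9][n:5][n:8][cH:10]1.C/[CH:11]=[CH:4]/C>>C[C@H:11]1[C@@H:9]2[CH:6]=[CH:7][C@@H:10]([N:8]=[N:5]2)[C@@H:4]1C`

`[cH:7]1[cH:6][cH:9][n:5][n:8][cH:10]1.C/[CH:11]=[CH:4]/C(F)(F)F>>C[C@H:11]1[C@@H:9]2[CH:6]=[CH:7][C@@H:10]([N:8]=[N:5]2)[C@@H:4]1C(F)(F)F`

Taken from left to right as drawn, each of the two reactions is a Diels-Alder reaction of an azine with an alkene or allene.

The trifluoromethyl member carries a trifluoromethyl group on C4 where the methyl member carries a methyl group; that is the one change between the two drawings. On the left-hand side of each reaction stand two separate molecules: the azine, a six-membered ring running C7, C6, C9, N5, N8, C10 with its two nitrogen atoms adjacent, and the alkene, with C11 and C4 joined by a double bond. On the right-hand side stands one bicyclic molecule. The same bonds change in both members. Two bonds form, C9-C11 and C10-C4. On the right-hand side C9 and C10 are bridgeheads, linked by three two-atom bridges: C6 and C7, N5 and N8, C11 and C4. C11-C4 drops to a single bond. In the ring of the azine, C9-N5, N8-C10, C6-C9 and C7-C10 drop to single bonds, while N5-N8 and C7-C6 each rise to a double bond. The changed group sits on C4 on each side, directly on an atom whose bonds change: on the left-hand side on one end of the double bond, on the right-hand side on a carbon of the new bond C10-C4, next to the bridgehead C10.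

Structures are not part of the comparison: reactants and products are the gas-phase ones in both media; what is compared throughout is the electronic reaction energy at B3LYP-D3(BJ)/def2-SVP; lower means more negative or less positive, and a lower member is named only where the two differ by more than 1.0 kcal/mol; for both members the reaction energy is taken between the separate, relaxed molecules of the two sides, right-hand side less left-hand side. The methyl member's reaction energy in the gas phase amounts to -7.6 kcal/mol, the trifluoromethyl member's to -9.8 kcal/mol; the trifluoromethyl member's reaction energy is the lower of the two, by 2.2 kcal/mol. The reaction energies in a conductor-like polarizable continuum model of toluene are -6.0 kcal/mol (the methyl member) and -7.8 kcal/mol (the trifluoromethyl member); the two differ by 1.8 kcal/mol, with the trifluoromethyl member the lower. Run the trifluoromethyl member's reaction forwards and the methyl member's backwards, on paper: the energy of that exchange is the trifluoromethyl member's reaction energy less the methyl member's. The methyl member's reaction energy shifts by +1.6 kcal/mol between the gas phase and the conductor-like model of toluene; the trifluoromethyl member's shifts by +2.0 kcal/mol; with its sign, the difference is -2.2 kcal/mol before and -1.8 kcal/mol after the change, 0.4 kcal/mol apart. Within the class (319 counted pairs from 277 reactions), 0.4 kcal/mol is the median size of a difference's change, 0.9 kcal/mol that of a reaction energy's shift; in eight pairs out of ten the change is 0.7 kcal/mol or less; ranking is possible in the gas phase for 233 pairs: in the conductor-like model of toluene the ranking comes out the same in 217, opposite in none, too close to call in 16; the pairs counted for the class include this pair. If a pair is a new one of this class, the difference in the gas phase is kept as the estimate in the conductor-like model of toluene, with 0.7 kcal/mol either way covering eight cases out of ten; in 217 of the 233 ranked pairs the lower member stays the same; for a single reaction energy the median shift is 0.9 kcal/mol: at least twice a difference's 0.4 kcal/mol; agreement between the two settings is counted; the accuracy of the continuum model is a separate matter. This pair's own difference changes by 0.4 kcal/mol between the two settings, within the rule's 0.7 kcal/mol; the trifluoromethyl member stays the lower member, in the gas phase and in the conductor-like model of toluene.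

How often such an estimate holds was counted on some computed cases of the class; for further cases it may hold less often.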